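The methyl member is drawn as `C1CC1[NH+:9](C1CC1)[BH3-:3].C[CH:5]=[O:6]>>C1CC1[N:9](C1CC1)[BH2:3].C[CH2:5][OH:6]`, and the hydrogen member as `C1CC1[NH+:9](C1CC1)[BH3-:3].[CH2:5]=[O:6]>>C1CC1[N:9](C1CC1)[BH2:3].[CH3:5][OH:6]`.

The two reactions shown share their class: either one, taken from left to right as drawn, is a transfer of two hydrogens from an amine borane to a carbonyl group.

A single group separates the two reactions: on C5, the methyl member has a methyl group where the hydrogen member has a hydrogen atom. The left-hand side of each reaction holds the same amine borane, in which N9 bears H9 and two cyclopropyl groups and B3 bears H3, with N9 formally positive and B3 formally negative. Beside it stands the carbonyl compound, acetaldehyde in the methyl member and formaldehyde in the hydrogen member, with a double bond between C5 and O6. The right-hand side holds the neutral aminoborane and the alcohol, ethanol in the methyl member and methanol in the hydrogen member. Two bonds exist on the right-hand side that the left-hand side lacks: H9-O6 and H3-C5. Two are gone: H9-N9 and B3-H3. C5-O6 drops to a single bond. The changed group sits directly on C5, an atom whose bonds change, on both sides: on the left-hand side on the carbonyl carbon, on the right-hand side on the carbon that bears O6 and the former H3.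

A difference of 1.0 kcal/mol or less is too close to call; above that, the lower reaction energy is the more negative or less positive one; the four numbers rest on the structures optimised at B3LYP-D3(BJ)/def2-SVP, on which the harmonic frequencies are computed at the same level; both reaction energies are defined alike: the difference between the separate, relaxed molecules of the two sides, with the left-hand side subtracted; only the kind of energy changes; level and medium stay B3LYP-D3(BJ)/def2-SVP and the gas phase; in the free energies the temperature is 298.15 K and each molecule is an ideal gas at 1 atm.

The reaction energies in electronic energy are -21.2 kcal/mol (the methyl member) and -26.7 kcal/mol (the hydrogen member); the two differ by 5.5 kcal/mol, with the hydrogen member the lower.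

In free energy the reaction energy of the methyl member is -18.5 kcal/mol and that of the hydrogen member -24.9 kcal/mol; the two differ by 6.4 kcal/mol, with the hydrogen member the lower.

The difference, the hydrogen member's reaction energy less the methyl member's, is itself a reaction energy: that of a formal exchange, the hydrogen member's reaction run forwards and the methyl member's run backwards.

The step from electronic energy to free energy changes the reaction energy of the methyl member by +2.7 kcal/mol and that of the hydrogen member by +1.8 kcal/mol; with its sign, the difference is -5.5 kcal/mol before and -6.4 kcal/mol after the change, 0.9 kcal/mol apart.

For 275 counted pairs from 255 reactions of the class, one reaction energy shifts by 2.0 kcal/mol and a pair's difference by 0.4 kcal/mol (median sizes); in eight pairs out of ten the difference changes by 0.8 kcal/mol at most; ranking is possible in electronic energy for 200 pairs: in free energy the ranking comes out the same in 186, opposite in none, too close to call in 14; this pair was itself counted for the class.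

If a pair is a new one of this class, the difference in electronic energy serves as the estimate in free energy, to within 0.8 kcal/mol eight times out of ten; in 186 of the 200 ranked pairs the lower member stays the same; one reaction energy alone shifts by 2.0 kcal/mol in the median, at least double the 0.4 kcal/mol of a difference; whether the harmonic treatment is right in itself, these counts do not say.

This pair's own difference changes by 0.9 kcal/mol between the two settings, outside the rule's 0.8 kcal/mol; in electronic energy as in free energy, the lower reaction energy belongs to the hydrogen member.

How often such an estimate holds was counted on some computed cases of the class; for further cases it may hold less often.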